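How much does the barrier of `C1C[C:7](=[CH2:8])[C:2]1=[CH2:5].c1coc([CH:4]=[O:9])n1>>c1coc([C@@H:4]2[CH2:5][C:2]3=[C:7](CC3)[CH2:8][O:9]2)n1` depend on the level of theory?

Let us begin with the bonds. Two bonds have to be made: C5-C4 and C8-O9. No bond has to break outright. C4-O9 drops to a single bond. C5-C2 and C7-C8 each drop to a single bond, and C2-C7 rises to a double bond. C5 and C8 are the two methylene ends on the four-membered ring of the hydrocarbon, and C4 and O9 are the carbon and oxygen of the carbonyl group. The product carries a new six-membered ring made of C4, C5, C2, C7, C8 and O9.

The step drawn here, read from left to right, is a hetero-Diels-Alder reaction of a diene with a heterodienophile.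

At the saddle point the reacting atoms form a ring of six atoms, and the shape is exo. That saddle point and the minima on both sides were optimised at B3LYP-D3(BJ)/def2-SVP, and each of the other levels is a single point on those geometries. How far does the barrier differ from level to level? In which direction does each shift run? And what becomes of the reaction energy?

Here the level is B3LYP-D3(BJ)/def2-SVP in the gas phase, energies are told in electronic energy and a barrier is measured from the separated molecules, save where something else is named.

Take the basis set alone to begin with: set against B3LYP-D3(BJ)/def2-SVP, B3LYP-D3(BJ)/def2-TZVP//B3LYP-D3(BJ)/def2-SVP raises the barrier, counted from the separated molecules, by 3.5 kcal/mol; both barriers are in electronic energy in the gas phase. Another functional on that basis set comes next: set against B3LYP-D3(BJ)/def2-SVP, M06-2X/def2-TZVP//B3LYP-D3(BJ)/def2-SVP raises the barrier, counted from the separated molecules, by 4.2 kcal/mol; both barriers are in electronic energy in the gas phase. Then yet another functional on that basis set: set against B3LYP-D3(BJ)/def2-SVP, PBE0-D3(BJ)/def2-TZVP//B3LYP-D3(BJ)/def2-SVP moves the barrier, counted from the separated molecules, by 0.1 kcal/mol: the two values count as about the same; both barriers are in electronic energy in the gas phase. The remaining level has a functional and a basis set of its own: set against B3LYP-D3(BJ)/def2-SVP, ωB97X-D/6-311+G(d,p)//B3LYP-D3(BJ)/def2-SVP raises the barrier, counted from the separated molecules, by 5.1 kcal/mol; both barriers are in electronic energy in the gas phase.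

Now for the barriers themselves, in the same order of levels. Keeping the structures of the saddle point and of the minima on both sides as B3LYP-D3(BJ)/def2-SVP gave them, the barrier in electronic energy above the separated molecules in the gas phase is 18.5 kcal/mol at B3LYP-D3(BJ)/def2-SVP, 22.0 kcal/mol at B3LYP-D3(BJ)/def2-TZVP, 22.7 kcal/mol at M06-2X/def2-TZVP, 18.4 kcal/mol at PBE0-D3(BJ)/def2-TZVP and 23.6 kcal/mol at ωB97X-D/6-311+G(d,p).

The reaction energies take the same order, starting from the level of the geometries. The step comes out with a reaction energy that comes to -22.0 kcal/mol between the separate, relaxed molecules of the two sides, in electronic energy at B3LYP-D3(BJ)/def2-SVP in the gas phase. Next comes a reaction energy that comes to -14.9 kcal/mol between the separate, relaxed molecules of the two sides, in electronic energy at B3LYP-D3(BJ)/def2-TZVP//B3LYP-D3(BJ)/def2-SVP in the gas phase. Then stands a reaction energy that comes to -25.2 kcal/mol between the separate, relaxed molecules of the two sides, in electronic energy at M06-2X/def2-TZVP//B3LYP-D3(BJ)/def2-SVP in the gas phase. After that the step shows a reaction energy that comes to -26.1 kcal/mol between the separate, relaxed molecules of the two sides, in electronic energy at PBE0-D3(BJ)/def2-TZVP//B3LYP-D3(BJ)/def2-SVP in the gas phase. The series closes with a reaction energy that comes to -23.0 kcal/mol between the separate, relaxed molecules of the two sides, in electronic energy at ωB97X-D/6-311+G(d,p)//B3LYP-D3(BJ)/def2-SVP in the gas phase.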